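Here is the reaction as drawn, so look at what sits on the reacting atoms: `CC(=O)/[CH:4]=[CH:8]/C1=CC[C@@H]2[C@H](C)C(=O)O[C@@H]2C[C@@H]1C.C1[CH:1]=[CH:3][CH:2]=[CH:6]1.FC(F)(F)c1cc(NC(=S)Nc2cc(C(F)(F)F)cc(C(F)(F)F)c2)cc(C(F)(F)F)c1>>CC(=O)[C@H:4]1[C@H:8](C2=CC[C@@H]3[C@H](C)C(=O)O[C@@H]3C[C@@H]2C)[C@@H:1]2C[C@H:6]1[CH:2]=[CH:3]2.FC(F)(F)c1cc(NC(=S)Nc2cc(C(F)(F)F)cc(C(F)(F)F)c2)cc(C(F)(F)F)c1`. You can see that C4 carries the acetyl group, and C8 carries a carbon of the ring double bond in the substrate. In the cyclopentadiene, a methylene group links C1 and C6. The diaryl thiourea stands on both sides of the arrow as the same molecule.

As drawn, the step is a Diels-Alder reaction of an unsaturated carbonyl compound with a thiourea beside it.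

Which bonds have to change? C8-C1 and C4-C6 form. C4-C8 turns into a single bond, C1-C3 and C2-C6 drop to single bonds, and C3-C2 rises to a double bond.

What would you expect from these structures? The forecaster saw the drawings, the changing bonds, the method and what was asked, but no number. The forecaster pictured the thiourea binding the ketone oxygen and thought that this would lower the acceptor orbital of the alkene. The forecaster reasoned that C8 should carry the largest acceptor coefficient. It reasoned that C4 should take up negative charge and pass it into the carbonyl group. It expected C8-C1 to be the shorter forming bond at the transition state, and it thought the thiourea would widen the gap. The forecaster argued that the ring substituent on C8 would hinder approach and temper that gap. For the barrier, the forecaster reasoned that the diene locked in its reactive shape should help the reaction. It thought the substituent on C8 would raise the barrier, and it thought the thiourea would lower it. The origin of both geometries and energies is OrbMol v2, a neural network potential. The potential imitates ωB97M-V with def2-TZVPD. Energies and geometries both include a correction from a small network trained on related steps at the potential's target DFT level.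

Now the transition state. How long are the two forming bonds there? The computed structure shows lengths of 2.07 Å for C8-C1 and 2.42 Å for C4-C6 in the transition structure. The forecast of 2.12 Å for C8-C1 is 0.05 Å longer than the calculated value. For the second forming bond, the guess of 2.52 Å for C4-C6 is 0.10 Å longer than the calculated value. The product has C8-C1 of length 1.58 Å at the product end and C4-C6 at 1.57 Å in the path's last minimum.

How far have the bonds changed at the saddle point? The bond orders are Wiberg's, from GFN2-xTB. The calculation shows a C8-C1 bond order of 0.39 at the saddle beside a C4-C6 bond order of 0.19. The alkene of the substrate shows a C4-C8 bond order of 1.38. Within the diene carbons you find a C1-C3 bond order of 1.41, a C3-C2 bond order of 1.39 and a C2-C6 bond order of 1.51.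

What is the barrier? Numbers mean gas-phase electronic energy, measured from the path's first minimum; at the reactant end the molecules lie together as one complex. The step has a 17.3 kcal/mol barrier. The blind forecast of 15.0 kcal/mol for the barrier lies 2.3 kcal/mol under the calculated value. The barrier is counted from one conformer and arrangement of the partners, and a lower one may exist.

And where does the step end? It closes with an energy of reaction of -18.1 kcal/mol, between the two end minima, the products lying together as one complex. A hydrogen bond that is not drawn joins a hydrogen on nitrogen of the diaryl thiourea to a carbonyl oxygen (two bonds from C4) at all three points. The drawing leaves out a hydrogen bond from another hydrogen on nitrogen of the diaryl thiourea to a carbonyl oxygen (two bonds from C4), present at all three points. The carbonyl group on the alkene lies under the diene (endo), and the other approach is not told here.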